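Let us begin with what the forecaster could see and what was hidden from it. It had the two drawn molecules, the product, the list of bonds that change, and the method and medium. It had no energy, no length and no bond order of the calculation.

Here are the structures on the board: partner A is `C=[CH:2]O`, which bears C2 and H2, and partner B is `O=[C:8]=[N:9]O`, which bears C8 and N9. The labelled reaction is `C=[CH:2]O.O=[C:8]=[N:9]O>>C=[C:2](O)[C:8](=O)[NH:9]O`. Reading the drawing, C2 carries the hydroxyl group and the hydrogen H2, and it is doubly bonded to a terminal methylene carbon. In the other molecule C8 lies between an oxygen and N9, and N9 carries a hydroxyl group of its own. The bond C8-C2 forms. The bond N9-H2 forms. The bond C2-H2 breaks. The reacting atoms C2, H2, N9 and C8 make a ring of four atoms at the saddle point.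

Now the forecast. The forecaster reasoned that a hydrogen handed over within so small a ring would align the breaking and forming orbitals poorly, so that the barrier should be high. It thought the polarity was mismatched, because the oxygen lone pair of the enol should push density toward the terminal carbon and away from C2. The forecaster argued that a hydrogen on a trigonal carbon would be bound strongly and would be reluctant to leave. It thought the hydroxyl group on N9 would make that nitrogen somewhat poorer at accepting the hydrogen. Against all this, the forecaster judged C8 to be a strongly electrophilic carbon, which should help the new carbon-carbon bond. It also expected a product amide stabilised by conjugation, and it reasoned that this drive would keep the saddle point from coming late. From this weighing the forecaster expected a high barrier, a carbon-carbon contact still long, a hydrogen roughly midway between C2 and N9, and a central transition state.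

We turn to the computed saddle point, and we start with its geometry. For the carbon-carbon contact the optimised structure has C8-C2 at 1.80 Å at the transition state, against C8-C2 at 1.50 Å at the product end of the path. The blind forecast of 2.05 Å for C8-C2 at the transition state was 0.25 Å too long. For the travelling hydrogen we find N9-H2 at 1.45 Å and C2-H2 at 1.27 Å. On the nitrogen side of that hydrogen, the forecast of 1.35 Å for N9-H2 was 0.10 Å too short, which counts as a hit.

What moves at the top of the path? The saddle point has a single imaginary frequency of 1010i cm-1. Within that mode, of the stretching of the three forming and breaking bonds in the imaginary mode, C2-H2 makes up 52%, and of the stretching of the three forming and breaking bonds in the imaginary mode, N9-H2 makes up 44%. For the remaining bond, of the stretching of the three forming and breaking bonds in the imaginary mode, C8-C2 makes up 4%.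

How far have the bonds come? A word on definitions before we answer: charges are IAO charges and bond orders are Wiberg bond orders in the IAO basis, at B3LYP-D3(BJ)/def2-SVP. By that measure C8-C2 stands at 54% of its change in bond order at the transition state, and C2-H2 stands at 47% of its change in bond order. For the bond to nitrogen, N9-H2 stands at 34% of its change in bond order. Across the set, on average the three forming and breaking bonds stand at 45% of their change in bond order. We also note that along the path the bonds change in one stage. As to where the saddle point lies on the path, the blind forecast that the transition state would be central holds: the saddle point is central.

That leaves the height. Our convention for energies: what follows is electronic energy at ωB97M-V/def2-TZVP on geometries from B3LYP-D3(BJ)/def2-SVP in the gas phase wherever nothing else is named, with each barrier counted from the separated molecules. Two other functionals stand beside it on the same geometries. One gives a barrier in electronic energy above the separated molecules at B3LYP-D3(BJ)/def2-SVP in the gas phase that comes to 43.8 kcal/mol. Another gives a barrier in electronic energy above the separated molecules at M06-2X/def2-TZVP//B3LYP-D3(BJ)/def2-SVP in the gas phase that comes to 50.3 kcal/mol. The reference method yields a barrier in electronic energy above the separated molecules at ωB97M-V/def2-TZVP//B3LYP-D3(BJ)/def2-SVP in the gas phase that comes to 48.9 kcal/mol. The blind forecast of 48.0 kcal/mol for the barrier in electronic energy above the separated molecules at ωB97M-V/def2-TZVP//B3LYP-D3(BJ)/def2-SVP in the gas phase was 0.9 kcal/mol too low, which counts as a hit.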